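The forecaster saw structures and bonds, along with the level and the medium, and it saw no number from the calculation. The step before it was this one: `c1(c(cc(F)cc1)F)Sc1nc2c(cc1N1C[C@@H]3C[C@H]1C[N:7]3C(C)C)N(c1c(cccc1Cl)Cl)C(=O)NC2.C[CH2:6][Br:8]>>CC(C)[N@+:7]1([CH2:6]C)C[C@@H]2C[C@H]1CN2c1cc2c(nc1Sc1ccc(F)cc1F)CNC(=O)N2c1c(Cl)cccc1Cl.[Br-:8]`. The forecaster was told that N7-C6 forms and C6-Br8 breaks. It was told nothing of any calculated energy or length. In the drawing, N7 is a ring nitrogen of a bridged bicycle and bears an isopropyl group, while C6 is the methylene carbon of the bromoethane. In the product N7 carries a positive formal charge and Br8 stands alone as bromide. The drawing shows a halide displacement at carbon by a tertiary amine.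

The forecaster reasoned that two neutral partners giving an ion pair would have to pay for the separated charge. Bromide was expected to lower the barrier as a good leaving group with a weak carbon bond. N7 should be a fairly basic amine, with its cage keeping the lone pair exposed. The forecaster thought that the isopropyl group on N7 and the methyl group on C6 would each add to the barrier. The large aryl-rich substrate might help to stabilise the growing dipole. The polarized hydrogens of the substrate might give the departing bromide some weak support. It reasoned that these terms should balance at a single barrier value. The forecaster expected C6-Br8 to be stretched well beyond its normal length, with bromide substantially expelled. The forecaster expected N7-C6 to be fairly developed and thought that the groups around N7 would keep it somewhat long.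

Both geometries and energies were computed with a neural network potential named OrbMol v2. Energies are gas-phase electronic energy, measured from the complex of both partners, if nothing else is said. For this step the calculation gives a barrier of 31.8 kcal/mol. The blind forecast of 24.0 kcal/mol for the barrier was 7.8 kcal/mol too low. The path was followed from a single initial conformer.

The geometry comes next. Charges and Wiberg bond orders come from GFN2-xTB. The two changing bonds appear in the optimised structure as N7-C6 with a bond order of 0.34 at the transition state and C6-Br8 with a bond order of 0.52. For the bond to bromine, the reactant side has C6-Br8 at 1.96 Å in the path's first minimum, and the saddle point has C6-Br8 of length 2.57 Å in the transition state. The guess of 2.60 Å for C6-Br8 came out 0.03 Å too long. For the bond to nitrogen, the product side has N7-C6 of length 1.51 Å at the path's end, and the saddle point has an N7-C6 length of 2.04 Å at the saddle point. The guess of 2.08 Å for N7-C6 proved 0.04 Å too long. The potential was trained to match ωB97M-V/def2-TZVPD.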